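`C[C:6]1=[C:5](F)[CH2:3][N:8]=[N:2][CH2:1]1>>C[C:6]([C:5](F)=[CH2:3])=[CH2:1].[N:8]#[N:2]`

`CC(C)[C:5]1=[C:6](C)[CH2:1][N:2]=[N:8][CH2:3]1>>CC(C)[C:5]([C:6](C)=[CH2:1])=[CH2:3].[N:8]#[N:2]`

The two reactions shown share their class: either one, taken from left to right as drawn, is a retro-Diels-Alder loss of dinitrogen from a 3,6-dihydropyridazine to a diene.

Notes to self: the fluoro member and the isopropyl member share one frame. Each left-hand side is a single six-membered ring with two neighbouring nitrogens in it and a methyl group on one ring carbon. By label, the ring reads C1, N2, N8, C3, C5, C6, with double bonds at N2-N8 and C5-C6 and the methyl group on C6. Each right-hand side is two separate molecules: an open-chain diene and dinitrogen.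

The bond changes are identical for both members. C3-N8 breaks and C1-N2 breaks, and no bond links the diene to dinitrogen on the right. C3-C5 rises to a double bond, C6-C1 rises to a double bond, and N2-N8 rises to a triple bond. C5-C6 drops to a single bond.

The one changed group is the substituent on C5: a fluorine atom in the fluoro member, and in the isopropyl member an isopropyl group attached through its central carbon. On the left, the group sits on an atom whose bonds change, and that atom is next to C3, one end of the broken C3-N8 bond. On the right, the group is still on C5, now a diene carbon double-bonded to C3 and single-bonded to C6.

For both members the reaction energy is taken between the separate, relaxed molecules of the two sides, right-hand side less left-hand side; two reaction energies within 1.0 kcal/mol of each other are too close to call; otherwise the more negative one is named as the lower; the four reaction energies are electronic energies, computed for the gas phase; the structures of reactants and products were optimised once, at B3LYP-D3(BJ)/def2-SVP, and both levels use them.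

The fluoro member's reaction energy at M06-2X/def2-TZVP amounts to -39.9 kcal/mol, the isopropyl member's to -35.1 kcal/mol; the fluoro member's reaction energy is the lower of the two, by 4.8 kcal/mol.

The reaction energies at ωB97M-V/def2-TZVP are -38.9 kcal/mol (the fluoro member) and -34.0 kcal/mol (the isopropyl member); the difference comes to 4.9 kcal/mol, and the lower value belongs to the fluoro member.

Subtracting the fluoro member's reaction energy from the isopropyl member's gives the energy of a formal exchange: the isopropyl member's reaction forwards, the fluoro member's backwards.

Between M06-2X/def2-TZVP and ωB97M-V/def2-TZVP the shifts in reaction energy are +1.0 kcal/mol for the fluoro member, +1.1 kcal/mol for the isopropyl member; the difference between the two changes by 0.1 kcal/mol, from +4.8 kcal/mol to +4.9 kcal/mol.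

Within the class (315 counted pairs from 253 reactions), a pair's difference changes by a median of 0.3 kcal/mol, against 1.2 kcal/mol for a reaction energy alone, both as sizes; in eight pairs out of ten the change is 0.6 kcal/mol or less; ranking is possible at M06-2X/def2-TZVP for 227 pairs: at ωB97M-V/def2-TZVP the ranking comes out the same in 211, opposite in none, too close to call in 16; this pair is part of that count.

Given a further pair from this class, estimate the difference at ωB97M-V/def2-TZVP by the one at M06-2X/def2-TZVP; eight times out of ten the two lie within 0.6 kcal/mol; of the 227 ranked pairs the ranking survives in 211; the 0.3 kcal/mol of a difference compares with 1.2 kcal/mol for a reaction energy on its own: at least double; the accuracy of either level is not what these counts test.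

In this pair the difference changes by 0.1 kcal/mol, within the rule's 0.6 kcal/mol; at M06-2X/def2-TZVP as at ωB97M-V/def2-TZVP, the lower reaction energy belongs to the fluoro member.

How often such an estimate holds was counted on some computed cases of the class; for further cases it may hold less often.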